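At the reactant end of the path, before any bond has started to change, two separate molecules are present, and the reaction as drawn is `Br[C:9](=[CH2:8])[CH:6]=[O:1].C1[CH:7]=[CH:5]1>>Br[C:9]1=[CH:6][O:1][C@H:5]2C[C@H:7]2[CH2:8]1`. The molecule `[CH2:8]=[C:9](Br)[CH:6]=[O:1]` is an aldehyde whose carbonyl carbon is attached to a vinyl carbon carrying bromine. In it O1 is double-bonded to C6, C6 is single-bonded to C9, and C9 is double-bonded to the terminal methylene carbon C8, so that these four atoms make a chain of alternating double and single bonds. The molecule `[CH:5]1=[CH:7]C1` is cyclopropene, a three-membered ring whose double bond joins C7 and C5; the third ring atom is an unlabelled methylene carbon. The step drawn here, read from left to right, is a hetero-Diels-Alder reaction of a heterodiene with an alkene.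

The heterodiene is the chain from O1 to C8, and the alkene is the C7-C5 double bond of the small ring. Two bonds form. The new bond C8-C7 joins the methylene end of the chain to one alkene carbon, and the new bond O1-C5 joins the oxygen end to the other alkene carbon. The bonds between these ends change their order as the drawn structures show: C9-C6 rises to a double bond, while C8-C9, C6-O1 and C7-C5 each drop to a single bond. The product `Br[C:9]1=[CH:6][O:1][C@H:5]2C[C@H:7]2[CH2:8]1` therefore holds a six-membered ring made of O1, C6, C9, C8, C7 and C5, with its one double bond between C6 and C9. The three-membered ring survives in this product and shares the C5-C7 edge with the six-membered ring, so the skeleton is bicyclic.

The reacting atoms bear few groups. Bromine sits on C9, a reacting carbon in the interior of the chain, and it stays there, now on a carbon of the new double bond. C6 carries one hydrogen, and in the product it is bonded to O1 and C9. C8 carries two hydrogens. C5 and C7 carry one hydrogen each, and each is bonded to the unlabelled methylene carbon of the small ring. At the saddle point the reacting atoms form a ring of six atoms, and the shape of the transition state is endo.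

At B3LYP-D3(BJ)/def2-SVP in the gas phase: electronic energies, counted from the complex of the two partners; a bond's progress is the share made of its change in Wiberg bond order between the path's two ends. This step's barrier is 9.2 kcal/mol and its reaction energy -53.4 kcal/mol. At the saddle point C8-C7 measures 2.13 Å (bond order 0.37) and O1-C5 measures 2.30 Å (bond order 0.20). On the mean the two forming bonds have come 28% of their way at the saddle point; the 165 steps of its class computed alike show a median of 35%, eight of ten between 28% and 42%: this step lies at the lower edge of that span, within a point of its end. Halved at the median of their reaction energies, -29.0 kcal/mol, these steps show a median of 30% at the saddle points of the more downhill half and of 39% in the other half: in this class the bonds have come less far at the saddle points of the more downhill steps; this step is of the more downhill half. Its class beside two others computed alike, in the order of their median reaction energies; each gives that median and the median of how far the bonds have come at the saddle points: a 1,3-dipolar cycloaddition of a diazo compound to an alkyne, 233 steps: -44.0 kcal/mol, 27%; this step's class, 165 steps: -29.0 kcal/mol, 35%; a loss of dinitrogen from a 2,5-disubstituted tetrazole to a nitrile imine, 74 steps: +20.4 kcal/mol, 68%. Of every 100 steps of this step's class 63 have the bond in C8-C7's place further along at the saddle point, 0 the one in O1-C5's place, and in 37 the two are level or no call can be made; in this step C8-C7 is the further along. Eight of ten or more of the steps of this step's class keep within 7 points of its median; allow for as much on a next step of the class; less far the more downhill that next step is.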